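Exam question: in the step `CC[C:5]#[N+:4][CH2-:7].C[C@@H](Br)[CH:1]=[O:3]>>CC[C:5]1=[N:4][CH2:7][O:3][C@H:1]1[C@@H](C)Br`, which bonds change, how far has each come at the transition state, and how high is the barrier?

On one side, C5 carries an ethyl group and is triply bonded to N4, which bears a formal positive charge; N4 is also joined to C7, a methylene end with a formal negative charge. On the other side, C1 is a carbonyl carbon with one hydrogen, doubly bonded to O3, and its neighbour is a carbon that bears a bromine atom and a methyl group. The step drawn here, read from left to right, is a 1,3-dipolar cycloaddition of a nitrile ylide to a carbonyl group. Partner A is `[CH2-:7][N+:4]#[C:5]CC`, which bears N4, C5 and C7, and partner B is `C[C@@H](Br)[CH:1]=[O:3]`, which bears C1 and O3.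

Two bonds form, C5-C1 and C7-O3, while C1-O3 drops to a single bond and C5-N4 drops to a double bond. The product holds a five-membered ring. Three questions are open: how far apart do the reacting atoms stand at the saddle point, does one new bond run ahead of the other, and which partner gives electrons?

By bond order is meant the Wiberg bond order in the IAO basis, by charge the IAO charge, at B3LYP-D3(BJ)/def2-SVP. The optimised saddle point, with a single imaginary frequency of 185i cm-1, has lengths of 2.11 Å for C5-C1 and 2.52 Å for C7-O3 at the transition state. At the other end of the path stand a C5-C1 distance of 1.53 Å at the product end of the path and a C7-O3 distance of 1.43 Å.

Which of the two new bonds has come further? At the transition state, C5-C1 is further along than C7-O3, with C5-C1 with a bond order of 0.38 at the transition state and C7-O3 with a bond order of 0.15. C5-C1 has covered 30% of the way to its product bond order, and C7-O3 has covered 12% of the way to its product bond order. Among the bonds already present, the saddle point has C1-O3 with a bond order of 1.60 and C7-N4 with a bond order of 1.60.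

Where between reactant and product does this point lie? The two forming bonds have made 21% of their change in bond order on average, and this is an early transition state.

Which partner gives electrons? Partner A has given up 0.31 e of charge at the transition state, and partner B has taken up 0.31 e of charge at the transition state.

Now the energies: unless something else is named, an energy here is an electronic energy at ωB97M-V/def2-TZVP on geometries from B3LYP-D3(BJ)/def2-SVP in the gas phase, and a barrier is counted from the separated molecules. Which pair of frontier orbitals lies closer? The gap from the HOMO of partner A to the LUMO of partner B at B3LYP-D3(BJ)/def2-SVP, 3.6 eV, is smaller than the gap from the HOMO of partner B to the LUMO of partner A at B3LYP-D3(BJ)/def2-SVP, 7.3 eV.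

What does it cost to bend each partner into shape? The electronic distortion energy of partner A at B3LYP-D3(BJ)/def2-SVP in the gas phase, 7.7 kcal/mol, is smaller than that of partner B, 9.9 kcal/mol. Set against this stands an electronic interaction energy of -24.5 kcal/mol between the two distorted partners at the transition state at B3LYP-D3(BJ)/def2-SVP in the gas phase.

How high is the barrier? The calculation gives a 1.4 kcal/mol barrier in electronic energy above the complex of the two partners at ωB97M-V/def2-TZVP//B3LYP-D3(BJ)/def2-SVP in the gas phase. Beside it stands a -4.9 kcal/mol barrier in electronic energy above the separated molecules at ωB97M-V/def2-TZVP//B3LYP-D3(BJ)/def2-SVP in the gas phase. The separated molecules first bind to a complex that lies 6.3 kcal/mol below them; the saddle point lies above that complex and below the separated molecules: hence the minus sign.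

Where does the step end? Its end point is a -65.4 kcal/mol reaction energy in electronic energy between the separate, relaxed molecules of the two sides at ωB97M-V/def2-TZVP//B3LYP-D3(BJ)/def2-SVP in the gas phase.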